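What happens in the step `C[CH:5]1[C:6](=O)[CH:3]1[C:8](=O)O>>C[CH:5]([C:8](=O)O)[CH:3]=[C:6]=O`, and how much does its barrier depend on the kind of calculation?

C5-C8 has to be made, and C3-C8 and C5-C6 have to be broken. Its class: steps of two public data sets, computed anew, in which bonds between the same elements form, break and change their order in the same pattern.

Take the reactant as drawn. It has a ring of three carbon atoms, C3, C5 and C6, and every bond of that ring is a single bond. C6 is the ketone carbon of the ring: it carries a double bond to oxygen and bears no hydrogen. C5 bears a methyl group and one hydrogen. C3 bears one hydrogen and the carboxylic acid group, whose carbon is C8, with its double-bonded oxygen and its hydroxyl group. The molecule has no formal charges, and the product has none either. The two sides hold the same atoms, and this step is an isomerisation.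

Now the changes, one bond at a time. C3-C8 breaks, and C8 keeps both of its oxygens. C5-C8 forms, and the carboxylic acid group now stands on C5. C5-C6 breaks, and the three-membered ring is open. C3-C6 rises to a double bond. At the saddle point the reacting atoms form a ring of four atoms.

The product is an open chain with a ketene end, which is what is new in it: C3 keeps its hydrogen and holds a double bond to C6, while C6 holds its double bond to oxygen as well. C5 bears the methyl group, a hydrogen, the carboxylic acid group and C3.

On geometries from B3LYP-D3(BJ)/def2-SVP throughout: electronic energies in the gas phase, with barriers from the minimum at the reactant end of the path. +0.9 kcal/mol: by so much this step's barrier moves from M06-2X/def2-TZVP, 67.9 kcal/mol, to ωB97M-V/def2-TZVP, 68.8 kcal/mol. Over 413 steps of the class, computed alike, that change has a median of +0.6 kcal/mol; its middle eight tenths run from -0.9 kcal/mol to +1.7 kcal/mol: this step lies inside that span. A next step of this class computed alike: its barrier at M06-2X/def2-TZVP plus the class's median, give or take 1.5 kcal/mol, is what to expect at ωB97M-V/def2-TZVP: it held in eight of ten or more of these steps. For this step too the sum came within the allowance: 68.5 kcal/mol, 0.3 kcal/mol from its barrier at ωB97M-V/def2-TZVP; with nothing added the two barriers lie 0.9 kcal/mol apart; this step is one of the 413 steps counted.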